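What can be read off the drawings before any number is asked for? The amino member starts from `N[c:1]1[c:4](O)[cH:6][nH][c:5]1O` and the methyl member from `C[c:1]1[c:4](O)[cH:6][nH][c:5]1O`. In both, a five-membered ring holds one nitrogen, and hydroxyl groups sit on C4 and on C5. C6 bears a hydrogen. The labelled reaction of the amino member is `N[c:1]1[c:4](O)[cH:6][nH][c:5]1O>>N[C:1]1=[C:4](O)[CH:6]2N[C:5]12O`. C5-C6 forms across the ring nitrogen, and these three atoms make a ring of three. The group that varies stands on C1. C1 is joined to C5, one end of the new bond, and to C4.

What would such a group do to the climb? The forecaster reasoned that the reorganised pi electrons would leave radical or ionic character on C1 and C4 at the transition state. It reasoned that a lone pair on nitrogen joined to C1 should stabilise such a centre better than a methyl group could. The forecaster thought that the amino group's effect on the reactant would be small by comparison. The methyl compound was therefore expected to face the harder climb.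

Which energies are meant has to be fixed before any is quoted: what follows is electronic energy at ωB97M-V/def2-TZVP on geometries from B3LYP-D3(BJ)/def2-SVP in the gas phase wherever nothing else is named, with each barrier counted from the minimum at the reactant end of the path. On the barriers, the calculation gives that the barrier in electronic energy above the minimum at the reactant end of the path at ωB97M-V/def2-TZVP//B3LYP-D3(BJ)/def2-SVP in the gas phase of the amino member lies 1.7 kcal/mol above that of the methyl member. On the order of the two barriers: the blind forecast that the amino member would have the lower barrier does not hold: the barrier in electronic energy above the minimum at the reactant end of the path at ωB97M-V/def2-TZVP//B3LYP-D3(BJ)/def2-SVP in the gas phase for the methyl member, 81.1 kcal/mol, is lower than that for the amino member, 82.8 kcal/mol. On the size of the gap: the blind forecast of 3.0 kcal/mol for the gap by which the amino member would lie below the other, both barriers taken in electronic energy above the minimum at the reactant end of the path at ωB97M-V/def2-TZVP//B3LYP-D3(BJ)/def2-SVP in the gas phase, came out 4.7 kcal/mol too large.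

What has to be known next is the transition state of each member. The bond to ask about is C5-C6, one end of which adjoins C1. For its length the calculation gives that C5-C6 at the transition state of the methyl member, 1.90 Å, and that bond at the transition state of the amino member, 1.88 Å, are about the same. As for the place along the path, the transition state is central in both members. Where does the step end in each case? By the calculation, the reaction energy in electronic energy between the minima at the two ends of the path at ωB97M-V/def2-TZVP//B3LYP-D3(BJ)/def2-SVP in the gas phase for the amino member, 65.4 kcal/mol, is higher than that for the methyl member, 64.3 kcal/mol.

How do the barriers look at the level of the geometries themselves? There the calculation gives a barrier of 86.8 kcal/mol in electronic energy above the minimum at the reactant end of the path at B3LYP-D3(BJ)/def2-SVP in the gas phase for the amino member. Beside it stands a barrier of 85.0 kcal/mol in electronic energy above the minimum at the reactant end of the path at B3LYP-D3(BJ)/def2-SVP in the gas phase for the methyl member.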